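`O=[C:5]([N:6]=[N+:7]=[N-:3])[C:4]1(c2ccccn2)CCC1>>[N:3]#[N:7].O=[C:5]=[N:6][C:4]1(c2ccccn2)CCC1`

`CCC[C:4]1([C:5](=O)[N:6]=[N+:7]=[N-:3])CCC1>>CCC[C:4]1([N:6]=[C:5]=O)CCC1.[N:7]#[N:3]`

Taken from left to right as drawn, the one reaction is a Curtius rearrangement and so is the other.

Both members share one frame: a four-membered carbocycle in which the ring atom C4 bears a substituent and, on the left-hand side, the carbonyl carbon C5. The left-hand side of each member is a single molecule, an acyl azide, with the chain N6, N7, N3 bound to C5 through N6. The right-hand side of each member is two molecules: an isocyanate, which holds C4, N6 and C5, and dinitrogen, made of N7 and N3. In both members the bond C4-N6 forms. C4-C5 breaks, and N6-N7 breaks. Between atoms already joined, C5-N6 rises to a double bond, and N7-N3, drawn double on the left-hand side, is drawn triple on the right-hand side. The one group that is changed stands on C4. In the 2-pyridyl member it is a pyridine ring, bound through the ring carbon next to the ring nitrogen. In the propyl member it is an unbranched chain of three carbons, bound through its end carbon. On both sides the group sits directly on C4, an atom whose bonds change. On the left-hand side C4 links it to C5, and on the right-hand side C4 links it to N6.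

At neither level is a structure relaxed again: reactants and products stand as optimised at B3LYP-D3(BJ)/def2-SVP; neither the kind of energy nor the medium changes: each number is an electronic reaction energy in the gas phase; two reaction energies within 1.0 kcal/mol of each other are too close to call; otherwise the more negative one is named as the lower; either member's reaction energy is a difference between the separate, relaxed molecules of the two sides: right-hand side less left-hand side.

The reaction energies at M06-2X/def2-TZVP are -55.6 kcal/mol (the 2-pyridyl member) and -54.4 kcal/mol (the propyl member): the 2-pyridyl member is lower in reaction energy by 1.2 kcal/mol.

At ωB97M-V/def2-TZVP the 2-pyridyl member shows a reaction energy of -55.5 kcal/mol, the propyl member one of -54.6 kcal/mol; the two differ by 0.9 kcal/mol: too close to call.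

Subtracting the 2-pyridyl member's reaction energy from the propyl member's gives the energy of a formal exchange: the propyl member's reaction forwards, the 2-pyridyl member's backwards.

Between M06-2X/def2-TZVP and ωB97M-V/def2-TZVP the shifts in reaction energy are +0.1 kcal/mol for the 2-pyridyl member, -0.2 kcal/mol for the propyl member; that takes the difference from +1.2 kcal/mol to +0.9 kcal/mol: a change of 0.3 kcal/mol.

The count for this class covers 297 pairs built from 203 reactions: this change of level shifts a reaction energy by 0.2 kcal/mol and the difference within a pair by 0.1 kcal/mol, median sizes; in eight pairs out of ten the difference changes by at most 0.3 kcal/mol; for the 143 pairs that can be ranked at M06-2X/def2-TZVP, the ranking at ωB97M-V/def2-TZVP is the same in 138, reversed in none and too close to call in 5; this pair was itself counted.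

In the case of one more pair from this class, take the difference at ωB97M-V/def2-TZVP to be its value at M06-2X/def2-TZVP: within 0.3 kcal/mol of that value eight times out of ten; the ranking is kept in 138 of 143 ranked pairs; single reaction energies are shifted at least twice as much, 0.2 kcal/mol against 0.1 kcal/mol in the median; the accuracy of either level is not what these counts test.

Held against that rule, this pair's difference changes by 0.3 kcal/mol, within the rule's 0.3 kcal/mol; at M06-2X/def2-TZVP the lower reaction energy belongs to the 2-pyridyl member; at ωB97M-V/def2-TZVP the call is too close.

How often such an estimate holds was counted on some computed cases of the class; for further cases it may hold less often.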